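Oxygen groups sit on two neighbouring carbons, and the reaction as drawn is `C[C@@H:4]([OH:9])[C@H:3](O)[O:5]O>>C[C@H:4]([O:5]O)[CH:3](O)[OH:9]`. The class of this step gathers steps that start from one molecule, drawn from two public data sets and recomputed at one level, in each of which, as here, two carbon-oxygen bonds form and two carbon-oxygen bonds break. The class takes in which changing bonds share an atom and leaves out all else in a structure; in size the members go up to 9 non-hydrogen atoms.

Which groups stand at the reacting atoms? The reactant is a chain of three carbons. C4 carries the methyl group, a hydrogen and the hydroxyl group of O9. C3, at the end of the chain, carries a hydrogen, a hydroxyl group and a hydroperoxy group joined through O5. C3 therefore has two oxygens on it and C4 has one. Both carbons bear a stereo mark as drawn. No ring is drawn in the molecule, and no atom carries a formal charge.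

Which bonds change, and between which atoms? At C3, C3-O5 breaks and C3-O9 forms. At C4, C4-O9 breaks and C4-O5 forms. The two oxygens trade carbons in the same step.

What do the reacting atoms make at the saddle point? There C3, C4, O5 and O9 form a ring of four atoms.

What is new in the product, an isomer of the reactant? In `C[C@H:4]([O:5]O)[CH:3](O)[OH:9]`, C4 now bears the hydroperoxy group through O5, and C3 bears two hydroxyl groups, one of them through O9, and has lost its stereo mark.

B3LYP-D3(BJ)/def2-SVP, gas phase, for energies, geometries and harmonic frequencies alike; in this class one molecule passes through the saddle point, and both barriers count from the minimum at the reactant end of the path. Zero-point energy is what a molecule's vibrations keep at absolute zero; a barrier takes in its change from starting point to saddle point. The electronic barrier of this step, 79.3 kcal/mol, becomes 76.0 kcal/mol with zero-point energy: the correction amounts to -3.3 kcal/mol. The class is counted over 127 steps: their median correction is -3.4 kcal/mol, and four in five of them fall between -4.2 kcal/mol and -2.8 kcal/mol; the step told here lies inside that range. On a further step of the class take 3.4 kcal/mol off the electronic barrier and keep a margin of 0.8 kcal/mol: that held in at least four of five counted steps. Here: 79.3 kcal/mol less 3.4 kcal/mol leaves 75.9 kcal/mol, against 76.0 kcal/mol computed: 0.1 kcal/mol apart, inside the margin.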